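One group differs between my two structures. In `O[c:7]1[cH:5][nH:2][cH:3][n:9]1` a hydroxy group stands on C7. In `c1c[nH]cn1` a hydrogen stands there. The rest of the five-membered ring is identical.

I write out the step for the hydroxy member: `O[c:7]1[n:9][cH:3][nH:2][cH:5]1>>O[C@H:7]1[N:9]=[CH:3][NH+:2]=[C-:5]1`. H5 leaves C5 and lands on the neighbouring C7. C7-H5 forms. C5-H5 breaks. The product is drawn with a formal negative charge on C5 and a formal positive charge on N2. The varied group sits on C7, an atom that gains a bond.

My questions are these. What does the hydroxy group do to the barrier? How far has each of the two bonds to H5 come at the saddle point? What charges sit on the reacting atoms? Where does the step end?

I need a convention for the energies: the level is ωB97M-V/def2-TZVP//B3LYP-D3(BJ)/def2-SVP in the gas phase and the energies are given in electronic energy, unless something else is named; a barrier is counted from the minimum at the reactant end of the path. Now the barrier. The calculation finds that going from the hydrogen member to the hydroxy member raises the barrier in electronic energy above the minimum at the reactant end of the path at ωB97M-V/def2-TZVP//B3LYP-D3(BJ)/def2-SVP in the gas phase by 3.2 kcal/mol, from 61.7 kcal/mol to 64.9 kcal/mol.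

Next I turn to the transition states. In both members C5, C7 and H5 make a ring of three atoms there. For bonds and charges, the charges are IAO charges and the bond orders are of Wiberg's kind, in the IAO basis, at B3LYP-D3(BJ)/def2-SVP.

The group stands on C7. I take C7-H5 as my opening bond. By the computed bond orders, the share of its change in bond order that C7-H5 has made at the transition state of the hydrogen member, 56%, is smaller than that at the transition state of the hydroxy member, 65%. Then the bond on the other side, C5-H5. Here the share of its change in bond order that C5-H5 has made at the transition state of the hydrogen member, 60%, is smaller than that at the transition state of the hydroxy member, 69%.

How evenly do the two bonds change within each member? For the hydroxy case, at the transition state of the hydroxy member, C5-H5 and C7-H5 are about equally far along. For the parent ring, at the transition state of the hydrogen member, C5-H5 and C7-H5 are about equally far along.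

Where along the path does each saddle point lie? The transition state of the hydroxy member is late. The transition state of the hydrogen member is central.

Now the charges, starting at the carbon that bears the group. On C7, the charge on C7 at the transition state of the hydrogen member, -0.10 e, is more negative than that at the transition state of the hydroxy member, 0.23 e. On the carbon that H5 leaves, the charge on C5 at the transition state of the hydrogen member, -0.27 e, and that at the transition state of the hydroxy member, -0.25 e, are about the same. On the migrating hydrogen itself, the charge on H5 at the transition state of the hydrogen member, 0.23 e, is more positive than that at the transition state of the hydroxy member, 0.20 e.

One question remains, the end of the step. In the calculation, the reaction energy in electronic energy between the minima at the two ends of the path at ωB97M-V/def2-TZVP//B3LYP-D3(BJ)/def2-SVP in the gas phase for the hydroxy member, 57.1 kcal/mol, is higher than that for the hydrogen member, 48.0 kcal/mol.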